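A: Take the drawing, `CS[C:1](=[S:2])[O:7][c:8]1ccccc1-c1cccc(Cl)c1>>CS[C:1]([S:2][c:8]1ccccc1-c1cccc(Cl)c1)=[O:7]`. C1 carries a methylthio group, a double bond to S2 and a single bond to O7. O7 links C1 to C8, a ring carbon of the benzene ring, and the ring carbon next to C8 bears a chlorophenyl group.

B: Which bonds must change to reach the right-hand side?

A: C8-S2 forms and C8-O7 breaks. In the same step O7-C1 rises to a double bond and C1-S2 drops to a single bond.

B: What class does that put the step in?

A: The step drawn here, read from left to right, is a 1,3 shift of an aryl group from oxygen to sulfur in O-aryl thiono compounds.

B: Where do the structures come from?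

A: The saddle point and the minima on both sides were optimised at B3LYP-D3(BJ)/def2-SVP. Every other level is a single point on those geometries.

B: How high is the barrier at each level, and what is the reaction energy at each?

A: Here the level is B3LYP-D3(BJ)/def2-SVP in the gas phase, energies are told in electronic energy and a barrier is measured from the reactant at its lowest located minimum, save where something else is named. For the geometry's own level, the step carries a 40.6 kcal/mol barrier above the reactant at its lowest located minimum, in electronic energy at B3LYP-D3(BJ)/def2-SVP in the gas phase.

B: And the single points, taking one name at a time?

A: The first of them gives a 45.9 kcal/mol barrier above the reactant at its lowest located minimum, in electronic energy at M06-2X/6-31G(d)//B3LYP-D3(BJ)/def2-SVP in the gas phase. Next comes a 45.1 kcal/mol barrier above the reactant at its lowest located minimum, in electronic energy at M06-2X/def2-TZVP//B3LYP-D3(BJ)/def2-SVP in the gas phase. The third single point shows a 41.6 kcal/mol barrier above the reactant at its lowest located minimum, in electronic energy at PBE0-D3(BJ)/def2-SVP//B3LYP-D3(BJ)/def2-SVP in the gas phase. The series closes with a 39.6 kcal/mol barrier above the reactant at its lowest located minimum, in electronic energy at PBE0-D3(BJ)/def2-TZVP//B3LYP-D3(BJ)/def2-SVP in the gas phase.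

B: Now the reaction energies, in the same order.

A: The step from r to p starts with a reaction energy that comes to -12.0 kcal/mol between the reactant and the product, each at its lowest located minimum, in electronic energy at B3LYP-D3(BJ)/def2-SVP in the gas phase. The first single point has a reaction energy that comes to -9.6 kcal/mol between the reactant and the product, each at its lowest located minimum, in electronic energy at M06-2X/6-31G(d)//B3LYP-D3(BJ)/def2-SVP in the gas phase. Next stands a reaction energy that comes to -11.7 kcal/mol between the reactant and the product, each at its lowest located minimum, in electronic energy at M06-2X/def2-TZVP//B3LYP-D3(BJ)/def2-SVP in the gas phase. The third single point has a reaction energy that comes to -12.1 kcal/mol between the reactant and the product, each at its lowest located minimum, in electronic energy at PBE0-D3(BJ)/def2-SVP//B3LYP-D3(BJ)/def2-SVP in the gas phase. The series closes with a reaction energy that comes to -13.9 kcal/mol between the reactant and the product, each at its lowest located minimum, in electronic energy at PBE0-D3(BJ)/def2-TZVP//B3LYP-D3(BJ)/def2-SVP in the gas phase.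

B: How far does each barrier stand from the one at the geometry's own level?

A: Taking the first single point, going from B3LYP-D3(BJ)/def2-SVP to M06-2X/6-31G(d)//B3LYP-D3(BJ)/def2-SVP, in electronic energy in the gas phase, raises the barrier, counted from the reactant at its lowest located minimum, by 5.3 kcal/mol. With the second, going from B3LYP-D3(BJ)/def2-SVP to M06-2X/def2-TZVP//B3LYP-D3(BJ)/def2-SVP, in electronic energy in the gas phase, raises the barrier, counted from the reactant at its lowest located minimum, by 4.5 kcal/mol. For the single point at the end of the series, going from B3LYP-D3(BJ)/def2-SVP to PBE0-D3(BJ)/def2-TZVP//B3LYP-D3(BJ)/def2-SVP, in electronic energy in the gas phase, moves the barrier, counted from the reactant at its lowest located minimum, by 1.0 kcal/mol: the two values count as about the same.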